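`CC[N:3]=[N+:7]=[N-:5].CC(=O)c1ccc([C:1]#[CH:8])cc1`

How much does the group on N3 of an azide move the barrier when that azide closes a ring onto an alkyne? I start by writing the reaction out for the ethyl member: `CC[N:3]=[N+:7]=[N-:5].CC(=O)c1ccc([C:1]#[CH:8])cc1>>CC[n:3]1[n:7][n:5][c:1](-c2ccc(C(C)=O)cc2)[cH:8]1`. I read it atom by atom. The azide is a chain of three nitrogens. N7 stands between N3 and N5, with the formal positive charge on N7 and the formal negative charge on N5. The group sits on N3. The alkyne partner is `[CH:8]#[C:1]c1ccc(C(C)=O)cc1`. Its C1 carries a benzene ring, its C8 carries a hydrogen, and C8-C1 is drawn as a triple bond. The ketone sits on the benzene ring, opposite the alkyne. Two bonds form: N3-C8 and N5-C1. N3 bonds to the carbon with the hydrogen. N5 bonds to the carbon with the benzene ring. No bond breaks as drawn. The product is `CC[n:3]1[cH:8][c:1](-c2ccc(C(C)=O)cc2)[n:5][n:7]1`. Its new ring has five atoms: N3, N7, N5, C1 and C8. C8 stands between N3 and C1 in that ring. I commit to this reading and move on.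

Now the other three azides. The allyl member brings `C=CC[N:3]=[N+:7]=[N-:5]`. The methoxymethyl member brings `COC[N:3]=[N+:7]=[N-:5]`. The cyanomethyl member brings `N#CC[N:3]=[N+:7]=[N-:5]`. The alkyne partner stays the same in all four. I compare the groups. Each one puts a methylene carbon directly on N3. The difference starts at the next atom out, two bonds from N3. In the ethyl group that atom is a methyl carbon, with single bonds only. In the allyl group it is a carbon of a carbon-carbon double bond. In the cyanomethyl group it is the carbon of a cyano group, triply bonded to nitrogen. In the methoxymethyl group it is an oxygen, which bears a methyl. I sort them that way: allyl and cyanomethyl have a multiple bond at that place, ethyl has a saturated carbon, and methoxymethyl has an oxygen.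

Does a change at that distance reach the reacting atoms? I split that into two questions for now. How high is the barrier in each member? Does the reaction energy change from member to member?

I need energies at this point. Unless something else is named, an energy here is an electronic energy at ωB97M-V/def2-TZVP on geometries from B3LYP-D3(BJ)/def2-SVP in the gas phase and a barrier is counted from the separated molecules. How high is the climb to the saddle point? In rising order of the barrier in electronic energy above the separated molecules at ωB97M-V/def2-TZVP//B3LYP-D3(BJ)/def2-SVP in the gas phase: the cyanomethyl member, 19.6 kcal/mol, and the ethyl member, 19.6 kcal/mol, and the allyl member, 19.7 kcal/mol, and the methoxymethyl member, 19.9 kcal/mol, about the same. Beside that order I set a range of 0.3 kcal/mol between the lowest and the highest value of the barrier in electronic energy above the separated molecules at ωB97M-V/def2-TZVP//B3LYP-D3(BJ)/def2-SVP in the gas phase in the series.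

Now the reaction energy, one azide at a time. I begin with a reaction energy for the ethyl member of -76.7 kcal/mol in electronic energy between the separate, relaxed molecules of the two sides at ωB97M-V/def2-TZVP//B3LYP-D3(BJ)/def2-SVP in the gas phase. Next comes a reaction energy for the allyl member of -76.4 kcal/mol in electronic energy between the separate, relaxed molecules of the two sides at ωB97M-V/def2-TZVP//B3LYP-D3(BJ)/def2-SVP in the gas phase. Then comes a reaction energy for the methoxymethyl member of -75.6 kcal/mol in electronic energy between the separate, relaxed molecules of the two sides at ωB97M-V/def2-TZVP//B3LYP-D3(BJ)/def2-SVP in the gas phase. The fourth value is a reaction energy for the cyanomethyl member of -74.4 kcal/mol in electronic energy between the separate, relaxed molecules of the two sides at ωB97M-V/def2-TZVP//B3LYP-D3(BJ)/def2-SVP in the gas phase.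

I leave the energies there and turn to the saddle point itself. The bond orders are of Wiberg's kind, in the IAO basis and the charges are IAO charges, at B3LYP-D3(BJ)/def2-SVP. Which of the two new bonds is the shorter one there, N3-C8 or N5-C1? N5-C1 at the transition state of the ethyl member, 2.30 Å, is longer than N3-C8, 2.12 Å, and N5-C1 at the transition state of the allyl member, 2.28 Å, is longer than N3-C8, 2.13 Å. N3-C8 at the transition state of the methoxymethyl member, 2.12 Å, is shorter than N5-C1, 2.28 Å, and N5-C1 at the transition state of the cyanomethyl member, 2.26 Å, is longer than N3-C8, 2.16 Å.

Distances between different pairs of atoms are one thing. Bond orders are another. Has one new bond come further than the other? At the transition state of the ethyl member, N3-C8 and N5-C1 are about equally far along, and N3-C8 and N5-C1 are about equally far along at the transition state of the allyl member. N3-C8 and N5-C1 are about equally far along at the transition state of the methoxymethyl member, and at the transition state of the cyanomethyl member, N3-C8 and N5-C1 are about equally far along.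

How far have they come on average? The two forming bonds have made 22% of their change in bond order on average at the transition state of the ethyl member, and the two forming bonds have made 22% of their change in bond order on average at the transition state of the allyl member. The two forming bonds have made 22% of their change in bond order on average at the transition state of the methoxymethyl member, and the two forming bonds have made 21% of their change in bond order on average at the transition state of the cyanomethyl member. Where does that put the saddle point on the path? The transition state is early in all four members.

How evenly do the two bonds change? I read a synchronicity of 0.89 at the transition state of the ethyl member and a synchronicity of 0.91 at the transition state of the allyl member. Beside those stand a synchronicity of 0.90 at the transition state of the methoxymethyl member and a synchronicity of 0.93 at the transition state of the cyanomethyl member.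

One more quantity remains, and I take it atom by atom. N3 carries the varied group. What charge does it have at the saddle point? I find N3 with a charge of -0.19 e at the transition state of the ethyl member and N3 with a charge of -0.19 e at the transition state of the allyl member. Beside them stand N3 with a charge of -0.22 e at the transition state of the methoxymethyl member and N3 with a charge of -0.20 e at the transition state of the cyanomethyl member. N5 stands at the other end of the azide chain. What charge does it have there? I find N5 with a charge of -0.16 e at the transition state of the ethyl member and N5 with a charge of -0.16 e at the transition state of the allyl member. Beside them stand N5 with a charge of -0.15 e at the transition state of the methoxymethyl member and N5 with a charge of -0.13 e at the transition state of the cyanomethyl member.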